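How high is the climb to the transition state of the step drawn next?

Start from the drawing: `[CH:5]#[N+:2][CH2-:9].C[C:1](C)=[CH:7]C1OCCO1>>C[C:1]1(C)[CH:5]=[N:2][CH2:9][C@@H:7]1C1OCCO1`. As drawn, from left to right, this step is a 1,3-dipolar cycloaddition of a nitrile ylide to an alkene. Partner A is `[CH:5]#[N+:2][CH2-:9]`, which bears N2, C5 and C9, and partner B is `C[C:1](C)=[CH:7]C1OCCO1`, which bears C1 and C7.

Read the atoms off. Partner A is a chain of three heavy atoms, with N2 in the middle, C5 at the end with one hydrogen, and C9 at the methylene end. Partner B has a double bond between C1 and C7. C1 carries two methyl groups, and C7 carries one hydrogen and a ring with two oxygens. What has to change? Two bonds form, C5-C1 and C9-C7, while N2-C5 drops from a triple to a double bond and C1-C7 drops to a single bond. The ring with two oxygens stays on C7, where C9-C7 closes. The product holds two five-membered rings.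

How long are these new bonds at the transition state? The calculation finds 2.41 Å for C5-C1 and 2.47 Å for C9-C7 at the transition state. The finished ring has a C5-C1 distance of 1.52 Å at the product end of the path and a C9-C7 distance of 1.55 Å.

By bond order is meant the Wiberg bond order in the IAO basis, by charge the IAO charge, at B3LYP-D3(BJ)/def2-SVP. With that settled, how far has each bond come? C5-C1 has covered 24% of the way to its product bond order at the transition state, and C9-C7 has covered 23% of the way to its product bond order. C5-C1 and C9-C7 are about equally far along at the transition state. Of the bonds already present, the structure holds C1-C7 with a bond order of 1.60 at the transition state and N2-C9 with a bond order of 1.47. Where on the path does this point lie? This is an early transition state, and the path runs in one stage.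

Do the frontier orbitals single out one direction of flow? The orbitals offer a gap of 6.0 eV from the HOMO of partner A to the LUMO of partner B at B3LYP-D3(BJ)/def2-SVP and a gap of 6.2 eV from the HOMO of partner B to the LUMO of partner A at B3LYP-D3(BJ)/def2-SVP. Which partner gives electrons on the way up? Partner A has given up 0.09 e of charge at the transition state, and partner B has taken up 0.09 e of charge at the transition state.

Now the energies. The level is ωB97X-D/def2-TZVP//B3LYP-D3(BJ)/def2-SVP in the gas phase, the energies are given in electronic energy and a barrier is counted from the complex of the two partners, unless something else is named. The calculation arrives at a barrier that comes to 15.3 kcal/mol in electronic energy above the complex of the two partners at ωB97X-D/def2-TZVP//B3LYP-D3(BJ)/def2-SVP in the gas phase.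

What does it cost to bend each partner into shape? The electronic distortion energy of partner B at B3LYP-D3(BJ)/def2-SVP in the gas phase, 6.6 kcal/mol, is smaller than that of partner A, 11.1 kcal/mol. The 11.1 kcal/mol of electronic energy to distort partner A, the 6.6 kcal/mol of electronic energy to distort partner B and the electronic interaction energy of -13.0 kcal/mol between them add up to the barrier of 4.7 kcal/mol in electronic energy above the separated molecules at B3LYP-D3(BJ)/def2-SVP in the gas phase.

And where does the step end? The path closes with a reaction energy that comes to -69.8 kcal/mol in electronic energy between the minima at the two ends of the path at ωB97X-D/def2-TZVP//B3LYP-D3(BJ)/def2-SVP in the gas phase.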